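Question: for the rearrangement `C[C@H:2]([C:5]#[N:6])[CH:3]=[O:7]>>C[C@@H:2]1[N:6]=[C:5]1[O+:7]=[CH-:3]`, say which bonds change, follow them along the path, and give the height and position of the transition state.

Start from the structures as drawn. In the reactant `C[C@H:2]([C:5]#[N:6])[CH:3]=[O:7]` the stereocentre C2 carries a methyl group, a hydrogen, the cyano group made of C5 and N6, and the aldehyde group made of C3 and O7. The two functional groups are therefore neighbours on one carbon. In the product `[CH-:3]=[O+:7][C:5]1=[N:6][C@H:2]1C` C2, C5 and N6 make a three-membered ring with a double bond between C5 and N6. O7 hangs on C5 and bears a formal positive charge, and C3 is held by O7 alone and bears a formal negative charge. Three changes follow from the drawings. C2-N6 forms. O7-C5 forms. C2-C3 breaks. The reacting atoms C2, C3, O7, C5 and N6 form a ring of five atoms at the transition state.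

What would one expect with the structures alone? The forecaster reasoned that the product gives up a carbonyl group and a cyano group for a small unsaturated ring and a charge-separated fragment. It reasoned that the step should therefore be strongly uphill, and it expected a very large barrier. On the sequence, the forecaster thought that the lone pair on O7 would reach for C5 first. It expected N6 to close onto C2 only once that bond was largely in place, and it expected this closure to push C3 off C2. The forecaster concluded that such a sequence would give a path in two stages. The forecaster argued that a product of such high energy should have a transition state lying late.

Now the path itself, with two conventions set down beforehand. For the energies, what follows is electronic energy at B3LYP-D3(BJ)/def2-SVP in the gas phase wherever nothing else is named, with each barrier counted from the minimum at the reactant end of the path. For the bonds, the bond orders are of Wiberg's kind, in the IAO basis and the charges are IAO charges.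

Look at the reactant end of the stretch and ask where the three atom pairs stand there. 3% into the stretch of the path in which the bonds change, the electronic energy at B3LYP-D3(BJ)/def2-SVP in the gas phase stands at 34.0 kcal/mol above the minimum at the reactant end of the path; C2-N6 is 2.58 Å long (bond order 0.03), O7-C5 is 2.25 Å long (0.03), C2-C3 is 1.85 Å long (0.81).

Next, ask where the top of the path lies. By the calculation, the transition state comes at 72% of the stretch of the path in which the bonds change. On the position: the blind forecast that the transition state would be late holds: judged by how far the bond changes have come, the transition state is late. For the breaking bond and the ring closure at that place the calculation shows that at the transition state, C2-C3 is further along than C2-N6.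

How high is the top? The calculation gives a barrier of 118.9 kcal/mol in electronic energy above the minimum at the reactant end of the path at B3LYP-D3(BJ)/def2-SVP in the gas phase. A single-point energy on the same geometry gives a barrier of 122.3 kcal/mol in electronic energy above the minimum at the reactant end of the path at ωB97M-V/def2-TZVP//B3LYP-D3(BJ)/def2-SVP in the gas phase. On the height: the blind forecast of 75.0 kcal/mol for the barrier in electronic energy above the minimum at the reactant end of the path at B3LYP-D3(BJ)/def2-SVP in the gas phase came out 43.9 kcal/mol too low.

Where along the stretch does each bond pass its midpoint? For the breaking bond, C2-C3 reaches half of its change at 52% of the stretch of the path in which the bonds change. For the bond from oxygen, O7-C5 reaches half of its change at 58% of that stretch. For the ring closure, C2-N6 reaches half of its change at 66% of that stretch. The guess that this closure would push C3 off C2 does not hold on timing: C2-C3 passes its midpoint before either new bond does. On the sequence: the blind forecast that O7-C5 would change before C2-N6 along the path has the numbers leaning in its favour: they put O7-C5 ahead of C2-N6, though not by enough on every measure for a firm call. On the shape of the path: the forecast that the path would run in two stages does not hold: the path has a single stage.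

Last, look at the product end of the stretch, at the three-membered ring and at the fragment on oxygen. 98% into the stretch of the path in which the bonds change, the electronic energy at B3LYP-D3(BJ)/def2-SVP in the gas phase stands at 111.9 kcal/mol above the minimum at the reactant end of the path; C2-N6 is 1.82 Å long (bond order 0.76), O7-C5 is 1.39 Å long (0.91), C2-C3 is 2.85 Å long (0.01).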